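Groups on the reacting atoms, straight off the drawing: `CC(C)(C)[S@:2]([CH2:6][CH:8]=[CH2:1])=[O:4]>>CC(C)(C)[S:2][O:4][CH2:1][CH:8]=[CH2:6]`. The reactant is allyl tert-butyl sulfoxide. S2 carries three things: a tert-butyl group, whose central carbon bears three methyl groups; the double-bonded oxygen O4; and the allyl chain, through its methylene carbon C6. Next along that chain comes C8, with one hydrogen, and then the terminal methylene C1, double-bonded to C8. The three allyl carbons carry hydrogens and nothing else. S2 is drawn with a defined configuration in the reactant.

In this step C1-O4 forms and C6-S2 breaks, and the reacting atoms S2, O4, C1, C8 and C6 make up a ring of five atoms at the transition state. S2-O4 drops to a single bond, C1-C8 drops to a single bond, and C8-C6 rises to a double bond. The product is a sulfenate ester, with oxygen as the new link: O4 now bears S2 and C1, S2 bears O4 and the tert-butyl group, and C6 is the new terminal methylene.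

We have computed 32 reactions of this reaction's class ourselves and counted them into a card (the numbers of one class's reactions, counted together); as drawn, each of them is a [2,3]-sigmatropic rearrangement of an allylic sulfoxide or selenoxide (the Mislow-Evans type); these reactions all start from allyl methyl sulfoxide, an allyl methyl sulfoxide with a group on the middle carbon, an (E) group on the far end carbon or two methyl groups on the far end carbon of the allyl part, or a sulfoxide with an unsubstituted allyl group and a carbon group other than methyl on sulfur; their size: 6 to 11 non-hydrogen atoms in all. The setting: electronic energy, ωB97M-V/def2-TZVP//B3LYP-D3(BJ)/def2-SVP, the gas phase; a barrier is measured from the minimum at the reactant end of the path. The barriers on the card centre on a median of 25.6 kcal/mol and, for eight of ten, stay between 23.8 kcal/mol and 28.6 kcal/mol. The card checks itself: one member is left out and estimated by the median of the rest, and so each in turn; the mean miss is 1.6 kcal/mol, and 75% of the members are met within two kcal/mol. Left out in its turn, this reaction is given 25.6 kcal/mol. Computed, this reaction's barrier comes to 25.4 kcal/mol. Held against the range that eight in ten of the card's barriers fill, this barrier lies inside it. The estimate missed by 0.2 kcal/mol, too high; that is smaller than the card's mean error of 1.6 kcal/mol. At the saddle point, for C1-O4 the card's middle eight tenths run from 2.02 Å to 2.12 Å, the card's estimate is 2.07 Å, the calculated length 2.06 Å; for C6-S2 the card's middle eight tenths run from 2.42 Å to 2.54 Å, the card's estimate is 2.48 Å, the calculated length 2.52 Å.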